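`N#CC/[CH:1]=[S+:5]/[O-:2].COC(=O)C[C:8]#[CH:9]`

Two groups stand near the reacting atoms, each one methylene group away. In the left-hand molecule, C1 carries one hydrogen and a methylene group that bears the cyano group; C1 is doubly bonded to S5, and S5 bears O2. S5 is drawn with a positive formal charge and O2 with a negative one. In the second molecule, C8 and C9 are joined by a triple bond: C9 is the terminal carbon and carries one hydrogen, while C8 carries a methylene group that bears the methyl ester group. The cyano group and the ester group each stand one carbon away from a reacting atom. The step as drawn is `N#CC/[CH:1]=[S+:5]/[O-:2].COC(=O)C[C:8]#[CH:9]>>COC(=O)C[C:8]1=[CH:9][O:2][S:5][C@@H:1]1CC#N`. As drawn, from left to right, this step is a 1,3-dipolar cycloaddition of a sulfine (a thiocarbonyl oxide) to an alkyne. This sulfine has two forms, and this step starts from the one with the larger group on carbon across from the oxygen; its barrier and reaction energy count from that form alone.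

Two bonds form: C1-C8 joins the internal alkyne carbon to the sulfine carbon, and O2-C9 joins the oxygen to the terminal alkyne carbon. C1-S5 drops to a single bond, and C8-C9 drops to a double bond. In the drawn product, sulfur and oxygen carry no formal charge. The product as drawn holds a five-membered ring. Its members are C1, S5, O2, C9 and C8, with S5 bonded to both C1 and O2. C1 is a stereocentre there, carrying hydrogen, the methylene group with the cyano group, S5 and C8; C9 keeps its hydrogen, and C8 keeps its methylene group.

What follows is electronic energy at B3LYP-D3(BJ)/def2-SVP in the gas phase, with each barrier counted from the complex of the two partners, wherever nothing else is named. By bond order is meant the Wiberg bond order in the IAO basis, by charge the IAO charge. The atoms to look at along the path are C1 with C8 and O2 with C9. 2% into the stretch of the path in which the bonds change, the electronic energy at B3LYP-D3(BJ)/def2-SVP in the gas phase stands at 11.0 kcal/mol above the complex of the two partners; C1-C8 is 2.76 Å long (bond order 0.05), O2-C9 is 2.44 Å long (0.07).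

Where on this path does the transition state lie? The transition state lies at 38% of the stretch of the path in which the bonds change. How high does the energy stand at that point? The calculation gives a barrier of 21.4 kcal/mol in electronic energy above the complex of the two partners at B3LYP-D3(BJ)/def2-SVP in the gas phase. Beside it stands a barrier of 29.6 kcal/mol in electronic energy above the complex of the two partners at ωB97M-V/def2-TZVP//B3LYP-D3(BJ)/def2-SVP in the gas phase. How far have the two forming bonds come in bond order at the transition state? At the transition state the two forming bonds stand, on average, at 31% of their change in bond order; under 40% counts as early and over 60% as late, so it is early; the per cent of the stretch measures something else, the place on the way. The path runs in one stage.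

The same atom pairs, C1 with C8 and O2 with C9, come up again at the close of the stretch. 100% into the stretch of the path in which the bonds change, the electronic energy at B3LYP-D3(BJ)/def2-SVP in the gas phase stands at 41.6 kcal/mol below the complex of the two partners; C1-C8 is 1.64 Å long (bond order 0.95), O2-C9 is 1.40 Å long (1.04). At 100% of that stretch the path is not yet at its end: the energy there lies 16.4 kcal/mol above the minimum at the product end of the path. The step has a reaction energy of -58.0 kcal/mol in electronic energy between the minima at the two ends of the path at B3LYP-D3(BJ)/def2-SVP in the gas phase. Oxidised sulfur needs a larger basis than def2-SVP. On the same geometries the more reliable ωB97M-V/def2-TZVP gives this step a reaction energy of -48.0 kcal/mol.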